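The forecaster in this case could see the drawn structures of the two reactants and the product, the bonds that change, and the question put to it: how high the barrier would be and what the transition state would look like. It could see none of the energies, lengths or bond orders of the calculation, and this discussion keeps what could be reasoned beforehand apart from what was found. The reaction on view is `c1ccc([C:9]#[N+:6][CH2-:5])cc1.C[C:7]#[CH:3]>>C[C:7]1=[CH:3][C:9](c2ccccc2)=[N:6][CH2:5]1`.

As drawn, from left to right, this step is a 1,3-dipolar cycloaddition of a nitrile ylide to an alkyne.

Partner A is `[CH2-:5][N+:6]#[C:9]c1ccccc1`, which bears C5, N6 and C9, and partner B is `[CH:3]#[C:7]C`, which bears C3 and C7.

Read off the drawing, partner A has a phenyl group on C9 and a methylene end at C5, with N6 standing between those two carbons. Partner B has a methyl group on C7 and a hydrogen on the terminal carbon C3. Two bonds form, C9-C3 and C5-C7. The product is drawn with a five-membered ring that holds one nitrogen atom. The bond C3-C7 is drawn triple in partner B and double in the product, and N6-C9 is drawn triple in partner A and double in the product.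

The forecaster judged partner A to be electron rich and partner B to be unactivated. It expected the main contact to run from the filled orbital of partner A to the empty orbital of partner B. It took that filled orbital to sit mainly on C5, which is probably mistaken, since in such a nitrile ylide the orbital is usually largest on the nitrile carbon, C9. The forecaster thought that the phenyl group on C9 would delocalize the ylide and temper its reactivity. The forecaster concluded that a real barrier should remain, and it put a figure on that barrier above the separated reactants. Taking C5 for the nucleophilic end, though that end is probably C9, the forecaster reasoned that C5 should lead the attack, so that C5-C7 would be clearly the shorter forming bond at the transition state. C9-C3 would lag behind it and stay the longer of the two, and the forecaster guessed a length for each. The forecaster argued that a large downhill drive should leave the geometry close to that of the two separated partners. Both forming bonds should still be long at that point, and the ylide should only be starting to bend. The transition state should therefore lie early on the path.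

The calculation takes up these questions one at a time, beginning with the stationary point itself. The transition state carries a single imaginary frequency of 349i cm-1. The path has a single stage. C9-C3 makes up 29% of the stretching of the two forming bonds in the imaginary mode, and C5-C7 makes up 71% of the stretching of the two forming bonds in the imaginary mode.

The next question is the height of this point. What follows is electronic energy at ωB97M-V/def2-TZVP on geometries from B3LYP-D3(BJ)/def2-SVP in the gas phase, with each barrier counted from the separated molecules, wherever nothing else is named. A first figure for the climb is a 7.7 kcal/mol barrier at B3LYP-D3(BJ)/def2-SVP in the gas phase, in electronic energy, above the separated molecules. The figure on which the comparison rests is a 10.6 kcal/mol barrier at ωB97M-V/def2-TZVP//B3LYP-D3(BJ)/def2-SVP in the gas phase, in electronic energy, above the separated molecules, and the blind forecast of 10.0 kcal/mol for the barrier in electronic energy above the separated molecules at ωB97M-V/def2-TZVP//B3LYP-D3(BJ)/def2-SVP in the gas phase turned out 0.6 kcal/mol too low, which counts as a hit.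

What the climb costs each molecule comes next. The electronic distortion energy of partner A at B3LYP-D3(BJ)/def2-SVP in the gas phase, 10.4 kcal/mol, is larger than that of partner B, 6.9 kcal/mol. Set against that work of distortion stands an electronic interaction energy of -9.5 kcal/mol between the two distorted partners at the transition state at B3LYP-D3(BJ)/def2-SVP in the gas phase. At the other end of the path the calculation has a -95.6 kcal/mol reaction energy at ωB97M-V/def2-TZVP//B3LYP-D3(BJ)/def2-SVP in the gas phase, in electronic energy, between the separate, relaxed molecules of the two sides.

Turning to the forming bonds, the optimised structure has C9-C3 measuring 2.43 Å at the transition state, and the forecast of 2.60 Å for C9-C3 turned out 0.17 Å too long. The same structure also has C5-C7 measuring 2.51 Å: the forecast of 2.25 Å for C5-C7 turned out 0.26 Å too short. C5-C7 at the transition state, 2.51 Å, is longer than C9-C3, 2.43 Å. For scale, the path ends with C9-C3 measuring 1.48 Å at the product end of the path and C5-C7 measuring 1.51 Å.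

Lengths are one measure of the bonding at this point, and bond orders are another. The charges are IAO charges and the bond orders are of Wiberg's kind, in the IAO basis, at B3LYP-D3(BJ)/def2-SVP. The bond order of C9-C3 at the transition state, 0.22, and that of C5-C7, 0.20, are about the same. Among the bonds already present in the reactants, the structure shows a bond order of 2.65 for C3-C7 at the transition state and a bond order of 1.46 for C5-N6. The forming bonds can also be placed on the way from reactants to product: C9-C3 has made 19% of its change in bond order, and C5-C7 has made 20% of its change in bond order. C5-C7 and C9-C3 are about equally far along at the transition state, and the saddle point has a synchronicity of 0.98 at the transition state. On average the two forming bonds stand at 19% of their change in bond order at the transition state, and the blind forecast that the transition state would be early holds: the saddle point is early.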